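Both sides of this step keep the nickel, the phosphorus with its three phenyl rings, the bromine, and the whole organic tail: a pyrrole carrying chlorine and methyl, joined through an amide to an indole with its carboxylic acid. `[Ni:6]([Br:1])(<-[P:3](c1ccccc1)(c1ccccc1)c1ccccc1)[CH2:2][CH2:4]c1c(C(=O)Nc2ccc3[nH]c(cc3c2)C(=O)O)[nH]c(c1Cl)C>>[NiH:6]<-1([Br:1])(<-[CH2:2]=[CH:4]1c1c(c(C)[nH]c1C(=O)Nc1ccc2[nH]c(C(=O)O)cc2c1)Cl)<-[P:3](c1ccccc1)(c1ccccc1)c1ccccc1`

In kind, the step is a beta-hydride elimination at nickel. Reading the metal first: at the start Ni6 carries triphenylphosphine and bromide. C2 sits on Ni6 as well, and C4, one bond along, carries the pyrrole ring. Energies and coordinates come from OrbMol v2, a neural network potential. A note on reading the picture: an arrow marks a ligand atom that lends electrons to the metal, and neighbouring carbons with arrows are held side-on as one unit. In the drawing Ni6-H4 forms while C4-H4 breaks.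

Now the questions the picture leaves open. What holds H4 at the start? It is not drawn, but at the start H4 and C4 are already held by Ni6, an agostic contact. In the first minimum C4-H4 stands at 1.22 Å. In the first minimum Ni6-C4 comes to 2.10 Å. How far does H4 travel toward the metal? Ni6-H4 passes from 1.60 Å in the first minimum to 1.44 Å at the transition state and to 1.44 Å in the second minimum. The saddle-point length of C4-H4 is left out, as the method fixes it less well. What happens along the carbon chain? C2-C4 is 1.48 Å in the first minimum, 1.40 Å at the saddle and 1.36 Å in the second minimum. Ni6-C2 is 1.88 Å in the first minimum and 2.01 Å at the saddle point. Do the other ligands take part? Ni6-P3 reads 2.18 Å at the saddle, against 2.25 Å in the first minimum and 2.12 Å in the second minimum. At the saddle point Ni6-Br1 reads 2.34 Å; it is 2.30 Å in the first minimum and 2.36 Å in the second minimum. The angle P3-Ni6-H4 reads 81° in the transition state, against 84° in the first minimum and 71° in the second minimum. Which atoms face each other across the metal? At the start C2 stands across Ni6 from P3, at the end the former H4 from Br1; forms with the ligands rearranged were not computed. OrbMol v2 approximates ωB97M-V/def2-TZVPD. Which spin state applies? The complex was taken as a singlet throughout.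

On to the energies. Gas-phase electronic energy is meant, measured from the starting form; a small network trained on related steps at ωB97M-V/def2-TZVPD corrected each electronic energy. Going forward, the step takes a climb of 2.7 kcal/mol to the saddle point. The path was followed from one initial conformer. The second minimum sits 1.7 kcal/mol above the first. That leaves a barrier of 1.0 kcal/mol for the way back. One barrier of the step, forward or back, lies near the method's error. A caution for my notes: zero-point energy is not part of the electronic energies, while a hydrogen moves in this step. This is one step of the cycle, from a complex taken as already formed.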